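For the reaction `FC(F)[C:2]#[N+:8][CH2-:1].CCC[C:3]#[N:4]>>CCC[C:3]1=[N:4][CH2:1][N:8]=[C:2]1C(F)F`, two bonds have to be made, C2-C3 and C1-N4, and no bond has to break outright. C3-N4, drawn triple in the nitrile, is drawn double in the product, and C2-N8 likewise goes from triple to double. In `FC(F)[C:2]#[N+:8][CH2-:1]` the methylene end C1 carries the formal negative charge, N8 carries the formal positive charge, and C2, which holds the difluoromethyl group, is triple-bonded to N8. In `CCC[C:3]#[N:4]` the propyl chain stands on C3. The product `CCCC1=NCN=C1C(F)F` is a five-membered ring. The step drawn here, read from left to right, is a 1,3-dipolar cycloaddition of a nitrile ylide to a cyano group.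

When somebody hands me a barrier, I want to know what kind of number I am holding, because one saddle point can carry several honest ones. How high is the climb for this step? Which energy is meant when that height is quoted? Does the figure move when the method is swapped, and does it move when a solvent is brought in?

Start with the bare number. Energies are given in electronic energy at ωB97M-V/def2-TZVP//B3LYP-D3(BJ)/def2-SVP in the gas phase and a barrier is counted from the complex of the two partners, unless something else is named. For this step the calculation finds a barrier of 15.8 kcal/mol in electronic energy above the complex of the two partners at ωB97M-V/def2-TZVP//B3LYP-D3(BJ)/def2-SVP in the gas phase.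

Vibrations enter next, and the saddle point now carries a barrier of 15.9 kcal/mol in electronic energy with zero-point energy above the complex of the two partners at ωB97M-V/def2-TZVP//B3LYP-D3(BJ)/def2-SVP in the gas phase. Going from electronic energy to electronic energy with zero-point energy at B3LYP-D3(BJ)/def2-SVP in the gas phase moves the barrier, counted from the complex of the two partners, by 0.1 kcal/mol: the two values count as about the same.

The enthalpy of activation is the heat content of the saddle point minus that of the starting point, at constant pressure. For this step it comes out as a barrier of 15.0 kcal/mol in enthalpy above the complex of the two partners at ωB97M-V/def2-TZVP//B3LYP-D3(BJ)/def2-SVP in the gas phase. Going from electronic energy to enthalpy at B3LYP-D3(BJ)/def2-SVP in the gas phase moves the barrier, counted from the complex of the two partners, by 0.8 kcal/mol: the two values count as about the same.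

Free energy is the next kind on the list, and the calculation puts it at a barrier of 17.6 kcal/mol in free energy (harmonic, 1 atm) above the complex of the two partners at ωB97M-V/def2-TZVP//B3LYP-D3(BJ)/def2-SVP in the gas phase. Going from electronic energy to free energy (harmonic, 1 atm) at B3LYP-D3(BJ)/def2-SVP in the gas phase raises the barrier, counted from the complex of the two partners, by 1.8 kcal/mol.

The low modes can be handled another way, and then the saddle point carries a barrier of 17.0 kcal/mol in free energy (low modes after Grimme, 1 atm) above the complex of the two partners at ωB97M-V/def2-TZVP//B3LYP-D3(BJ)/def2-SVP in the gas phase. Going from electronic energy to free energy (low modes after Grimme, 1 atm) at B3LYP-D3(BJ)/def2-SVP in the gas phase raises the barrier, counted from the complex of the two partners, by 1.2 kcal/mol.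

The standard state is the last choice of this kind. One option gives a barrier of 17.6 kcal/mol in free energy (harmonic, 1 M) above the complex of the two partners at ωB97M-V/def2-TZVP//B3LYP-D3(BJ)/def2-SVP in the gas phase. The low-mode treatment gives a barrier of 17.0 kcal/mol in free energy (low modes after Grimme, 1 M) above the complex of the two partners at ωB97M-V/def2-TZVP//B3LYP-D3(BJ)/def2-SVP in the gas phase.

Now hold the structures still and swap the method. With the saddle point and the minima on both sides kept as optimised at B3LYP-D3(BJ)/def2-SVP, the barrier in electronic energy above the complex of the two partners in the gas phase comes to 15.8 kcal/mol at B3LYP-D3(BJ)/def2-SVP, 15.6 kcal/mol at B3LYP/6-31G(d), 14.7 kcal/mol at B3LYP-D3(BJ)/6-31G(d) and 15.8 kcal/mol at ωB97M-V/def2-TZVP. Taken one at a time, set against B3LYP-D3(BJ)/def2-SVP, B3LYP/6-31G(d)//B3LYP-D3(BJ)/def2-SVP moves the barrier, counted from the complex of the two partners, by 0.2 kcal/mol: the two values count as about the same; both barriers are in electronic energy in the gas phase. Likewise, set against B3LYP-D3(BJ)/def2-SVP, B3LYP-D3(BJ)/6-31G(d)//B3LYP-D3(BJ)/def2-SVP lowers the barrier, counted from the complex of the two partners, by 1.1 kcal/mol; both barriers are in electronic energy in the gas phase.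

Solvent comes last, with three continuum treatments on hand. How far does each one move the barrier? At B3LYP-D3(BJ)/def2-SVP, in electronic energy, a conductor-like polarizable continuum model of acetonitrile in place of the gas phase moves the barrier, counted from the complex of the two partners, by 0.4 kcal/mol: the two values count as about the same. Next, at B3LYP-D3(BJ)/def2-SVP, in electronic energy, a conductor-like polarizable continuum model of toluene in place of the gas phase moves the barrier, counted from the complex of the two partners, by 0.2 kcal/mol: the two values count as about the same. And at B3LYP-D3(BJ)/def2-SVP, in electronic energy, the SMD (solvation model based on density) continuum model of toluene in place of the gas phase moves the barrier, counted from the complex of the two partners, by 0.6 kcal/mol: the two values count as about the same.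

Where does the step lead once the ring is closed? The step has a reaction energy of -53.1 kcal/mol in electronic energy between the minima at the two ends of the path at B3LYP-D3(BJ)/def2-SVP in the gas phase. It also has a reaction energy of -57.5 kcal/mol in electronic energy between the minima at the two ends of the path at ωB97M-V/def2-TZVP//B3LYP-D3(BJ)/def2-SVP in the gas phase.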